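`COC[C:8]#[N+:9][S-:7].CS[CH:4]=[CH2:6]`

A methoxymethyl group stands on C8, the carbon end of the nitrile sulfide, and a methylsulfanyl group on C4, the substituted carbon of the alkene, in the step `COC[C:8]#[N+:9][S-:7].CS[CH:4]=[CH2:6]>>COC[C:8]1=[N:9][S:7][C@H:4](SC)[CH2:6]1`. As drawn, from left to right, this step is a 1,3-dipolar cycloaddition of a nitrile sulfide to an alkene. In the nitrile sulfide a methylene group links C8 to the ether oxygen, whose other side carries a methyl group. C8 is triply bonded to N9, and N9 is singly bonded to the terminal sulfur S7. As drawn, N9 carries a formal positive charge and S7 a formal negative charge, and the molecule as a whole is neutral. S7 bears no substituent, and C8 bears no hydrogen. The alkene has one carbon-carbon double bond, C6-C4. C4 bears one hydrogen and the sulfur of the methylsulfanyl group, and C6 is a methylene end with two hydrogens. The two ends of the three-atom chain, C8 and S7, are the atoms that meet the two alkene carbons: C8 bonds to C6, the methylene end, and S7 bonds to C4, the carbon with the methylsulfanyl group. Two bonds form, C8-C6 and S7-C4. C8-N9 goes from a triple to a double bond, and C6-C4 drops to a single bond. The product `COC[C:8]1=[N:9][S:7][C@H:4](SC)[CH2:6]1` contains a new five-membered ring of C8, N9, S7, C4 and C6, with both formal charges gone. In it C8 keeps the methoxymethyl group, and C4 is a stereocentre, drawn with one defined configuration, bearing hydrogen, the methylsulfanyl group, S7 and C6. The geometries come from B3LYP-D3(BJ)/def2-SVP; the barriers, electronic energies in the gas phase, count from the complex of the two partners. The two molecules first bind to a complex that lies 2.6 kcal/mol below them at B3LYP/def2-SVP; from the separated molecules the saddle point stands at 6.6 kcal/mol: the barriers here count from the complex, where the climb starts. The depth of the complex is no sharp number here: in a double-zeta basis close partners borrow each other's basis functions, and that lowers both the complex and the transition state by a few kcal/mol against the separated molecules. This step's barrier reads 9.2 kcal/mol at B3LYP/def2-SVP and 7.6 kcal/mol at B3LYP-D3(BJ)/def2-SVP, a move by -1.6 kcal/mol. The 667 steps of its class computed alike show -2.7 kcal/mol in the median for that change, eight of ten between -3.8 kcal/mol and -1.2 kcal/mol: this step lies inside that span. In eight of ten or more of these steps the class's median, added to the barrier at B3LYP/def2-SVP, gave the barrier at B3LYP-D3(BJ)/def2-SVP to within 1.5 kcal/mol: on a next step of the class computed alike allow for that much. On this step itself 9.2 kcal/mol with the median added gives 6.5 kcal/mol, 1.1 kcal/mol from the 7.6 kcal/mol at B3LYP-D3(BJ)/def2-SVP: within that allowance; taken as it is, the barrier at B3LYP/def2-SVP misses that at B3LYP-D3(BJ)/def2-SVP by 1.6 kcal/mol; this step is itself among the 667 steps counted.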